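The forecaster thought first of the methoxy group when it saw `O=[N+]([O-])c1cccc([N:6]=[N+:1]=[N-:3])c1.CO[CH:9]=[CH2:8]>>CO[C@H:9]1[N:3]=[N:1][N:6](c2cccc([N+](=O)[O-])c2)[CH2:8]1`. It reasoned that this group would push density onto the alkene, and it expected the filled orbital of that alkene to meet the empty orbital of the azide.

The step drawn here, read from left to right, is a 1,3-dipolar cycloaddition of an azide to an alkene.

Partner A is `[N-:3]=[N+:1]=[N:6]c1cccc([N+](=O)[O-])c1`, which bears N1, N3 and N6, and partner B is `[CH2:8]=[CH:9]OC`, which bears C8 and C9. In the drawing N6 carries the aryl ring, N3 is the free end of the nitrogen chain, and N1 stands between them. C9 carries the methoxy group and C8 is the methylene end. N6-C8 and N3-C9 are the new bonds. The product is a ring of five atoms.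

How long should the new bonds be at the transition state? The forecaster mistook N6 for the more electrophilic nitrogen, which in an azide is the free end, N3, and it thought of C8 as the more nucleophilic carbon. It expected N6-C8 to be the shorter bond for that reason. It expected N3-C9 to lag, since the methoxy group on C9 should delay bonding there.

How far along should the transition state stand? The forecaster pictured both new bonds still long and the azide only partly bent. It concluded that the transition state would be early.

How high should the barrier be? The forecaster judged that an aryl azide would be a partner of no strong activation. It expected the nitro group to lower the empty orbital of the azide and so ease the climb. It also reasoned that the methoxy-bearing carbon would still demand effort.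

Now the lengths themselves. The optimised structure, a saddle point with a single imaginary frequency of 371i cm-1, has N6-C8 at 2.13 Å at the transition state. The forecast of 2.10 Å for N6-C8 is 0.03 Å shorter than the calculated value and counts as a hit. The other new bond appears as N3-C9 at 2.17 Å. The forecast of 2.30 Å for N3-C9 is 0.13 Å longer than the calculated value and counts as a hit. Once the ring has closed, the calculation has N6-C8 at 1.46 Å at the product end of the path and N3-C9 at 1.49 Å.

Next comes the state of the bonds. The bond orders are of Wiberg's kind, in the IAO basis and the charges are IAO charges, at B3LYP-D3(BJ)/def2-SVP. How do the two new bonds stand at the saddle point? The structure has N6-C8 with a bond order of 0.34 at the transition state and N3-C9 with a bond order of 0.34. Inside the partners it has N6-N1 with a bond order of 1.37, C8-C9 with a bond order of 1.48 and N3-N1 with a bond order of 2.07. The path runs in one stage, and along the path N3-C9 and N6-C8 change together. N6-C8 has made 34% of its change in bond order at the transition state, and N3-C9 has made 35% of its change in bond order. On average the two forming bonds stand at 35% of their change in bond order, with a synchronicity of 0.99 at the transition state. The blind forecast that the transition state would be early holds: this is an early transition state.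

What does it cost to reach this shape? The level is B3LYP-D3(BJ)/def2-TZVP//B3LYP-D3(BJ)/def2-SVP in the gas phase, the energies are given in free energy (low modes after Grimme, 1 M) and a barrier is counted from the complex of the two partners, unless something else is named. The climb from the separated molecules comes to a 16.4 kcal/mol barrier in electronic energy above the separated molecules at B3LYP-D3(BJ)/def2-SVP in the gas phase. The 23.9 kcal/mol of electronic energy to distort partner A, the 9.3 kcal/mol of electronic energy to distort partner B and the electronic interaction energy of -16.8 kcal/mol between them add up to the barrier of 16.4 kcal/mol in electronic energy above the separated molecules at B3LYP-D3(BJ)/def2-SVP in the gas phase. The electronic distortion energy of partner B at B3LYP-D3(BJ)/def2-SVP in the gas phase, 9.3 kcal/mol, is smaller than that of partner A, 23.9 kcal/mol. Between the two ends of the path stands a -12.4 kcal/mol reaction energy in free energy (low modes after Grimme, 1 M) between the minima at the two ends of the path at B3LYP-D3(BJ)/def2-TZVP//B3LYP-D3(BJ)/def2-SVP in the gas phase. For the climb out of the complex, the calculation arrives at a 24.6 kcal/mol barrier in free energy (low modes after Grimme, 1 M) above the complex of the two partners at B3LYP-D3(BJ)/def2-TZVP//B3LYP-D3(BJ)/def2-SVP in the gas phase. The blind forecast of 22.0 kcal/mol for the barrier in free energy (low modes after Grimme, 1 M) above the complex of the two partners at B3LYP-D3(BJ)/def2-TZVP//B3LYP-D3(BJ)/def2-SVP in the gas phase lies 2.6 kcal/mol under the calculated value. On the same geometries the more reliable ωB97M-V/def2-TZVP puts this step's reaction energy about 9 kcal/mol lower than B3LYP-D3(BJ)/def2-TZVP does, which would make it about -21 kcal/mol in free energy. On the same geometries ωB97M-V/def2-TZVP puts this step's barrier above the complex of the two partners about 4 kcal/mol higher than B3LYP-D3(BJ)/def2-TZVP does.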